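Note to self, reading the drawing of `C[C:1]1(NN)[O:5][CH2:4][CH:2]1N>>[O:5]=[CH2:4].C/[C:1](NN)=[CH:2]\N`: C1 is a ring carbon carrying a methyl group and a hydrazinyl group, its neighbour C2 carries an amino group and one hydrogen, and C4 is a plain methylene.

A class here gathers steps in which the same bonds change; in this step a carbon-carbon bond breaks, a carbon-oxygen bond breaks, a carbon-carbon single bond becomes a double bond and a carbon-oxygen single bond becomes a double bond; its fellow members are steps that start from one molecule, from two public data sets, recomputed here. In the steps of one class the same bonds change and the same ones share an atom; the members have at most 9 non-hydrogen atoms.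

The reactant is an oxetane, a saturated four-membered ring of three carbons and one oxygen. Going round it once: O5 is bonded to C1 and C4, and C2 links C4 to C1. C1 has no hydrogen, and its four neighbours are the methyl carbon, the hydrazinyl nitrogen, O5 and C2. The two nitrogen groups stand on adjacent ring carbons, and O5 is the one ring heteroatom.

All four ring bonds take part. C4-C2 breaks and C1-O5 breaks; these two lie opposite each other and share no atom. C1-C2 rises to a double bond and C4-O5 rises to a double bond. At the saddle point C1, C2, C4 and O5 form a ring of four atoms.

One molecule gives two: formaldehyde, with O5 as its carbonyl oxygen on C4, and an open-chain alkene whose new double bond joins C1, bearing the methyl and hydrazinyl groups, to C2, bearing the amino group and a hydrogen.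

The geometries come from B3LYP-D3(BJ)/def2-SVP; the barriers, electronic energies in the gas phase, count from the minimum at the reactant end of the path. From B3LYP/def2-SVP to B3LYP-D3(BJ)/def2-SVP this step's barrier goes from 35.1 kcal/mol to 34.2 kcal/mol: by -0.9 kcal/mol. For that change the class's median is -0.5 kcal/mol over 99 steps computed alike; eight of ten lie between -0.8 kcal/mol and -0.2 kcal/mol; this step lies under the lower end of that span. The barrier at B3LYP-D3(BJ)/def2-SVP of a next step computed alike is estimated by its barrier at B3LYP/def2-SVP with the class's median added, give or take 0.3 kcal/mol: eight of ten or more of the counted steps lay inside. Taken as it is, this step's barrier at B3LYP/def2-SVP misses the one at B3LYP-D3(BJ)/def2-SVP by 0.9 kcal/mol; the sum with the median, 34.6 kcal/mol, is 0.4 kcal/mol off, outside the allowance. This step belongs to the 99 steps counted.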